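`CC/[CH:8]=[N+:1](/C)[O-:6].C[Se][CH:7]=[CH2:4]>>CC[C@@H:8]1[N:1](C)[O:6][C@H:7]([Se]C)[CH2:4]1`

`CC/[CH:8]=[N+:1](/C)[O-:6].O=C(C(F)(F)F)[CH:7]=[CH2:4]>>CC[C@@H:8]1[N:1](C)[O:6][C@H:7](C(=O)C(F)(F)F)[CH2:4]1`

The pair shown is made of two reactions of a single class: each time, from left to right as drawn, a 1,3-dipolar cycloaddition of a nitrone to an alkene.

The left-hand side of both reactions holds one and the same nitrone, with C8 doubly bonded to N1, a positive formal charge on N1 and a negative one on O6. Beside it stands an alkene with a methylene end, C4, and a substituted carbon, C7. The right-hand side of each reaction is one neutral molecule with a saturated ring of five atoms: N1, O6, C7, C4 and C8. That ring holds two new bonds, C8-C4 and O6-C7. C8-N1 drops to a single bond, and C4-C7 drops to a single bond. The formal charges on N1 and O6 are gone.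

One group is changed from one reaction to the other. In the methylseleno member it is a methylseleno group, attached to C7 through selenium; in the trifluoroacetyl member it is a trifluoroacetyl group, attached to C7 through its carbonyl carbon. On the left-hand side this group stands directly on C7, a carbon of the alkene double bond. On the right-hand side it stands on C7 again, now a ring carbon bonded to O6 and C4.

The reaction energies compared are electronic ones, for the gas phase; a difference of 1.0 kcal/mol or less is too close to call; above that, the lower reaction energy is the more negative or less positive one; either member's reaction energy is a difference between the separate, relaxed molecules of the two sides: right-hand side less left-hand side; the structures of reactants and products were optimised once, at B3LYP-D3(BJ)/def2-SVP, and both levels use them.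

Taken at B3LYP/def2-SVP, the reaction energy is -22.9 kcal/mol in the methylseleno member's case and -19.1 kcal/mol in the trifluoroacetyl member's; the methylseleno member's reaction energy is the lower of the two, by 3.8 kcal/mol.

For the reaction energy at B3LYP-D3(BJ)/def2-SVP the calculation returns -30.3 kcal/mol for the methylseleno member and -27.0 kcal/mol for the trifluoroacetyl member; the methylseleno member's reaction energy is the lower of the two, by 3.3 kcal/mol.

Run the trifluoroacetyl member's reaction forwards and the methylseleno member's backwards, on paper: the energy of that exchange is the trifluoroacetyl member's reaction energy less the methylseleno member's.

Between B3LYP/def2-SVP and B3LYP-D3(BJ)/def2-SVP the shifts in reaction energy are -7.4 kcal/mol for the methylseleno member, -7.9 kcal/mol for the trifluoroacetyl member; with its sign, the difference is +3.8 kcal/mol before and +3.3 kcal/mol after the change, 0.5 kcal/mol apart.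

For this class the count runs over 542 pairs, which draw on 654 reactions: this change of level shifts a reaction energy by 7.2 kcal/mol and the difference within a pair by 0.6 kcal/mol, median sizes; in eight pairs out of ten the difference changes by at most 1.2 kcal/mol; a lower member can be named at B3LYP/def2-SVP in 382 pairs: at B3LYP-D3(BJ)/def2-SVP the same member is lower in 344, the other in 2, and the call is too close in 36; this pair was itself counted for the class.

Given a further pair from this class, take the difference at B3LYP-D3(BJ)/def2-SVP to be its value at B3LYP/def2-SVP: within 1.2 kcal/mol of that value eight times out of ten; the ranking is kept in 344 of 382 ranked pairs; single reaction energies are shifted at least twice as much, 7.2 kcal/mol against 0.6 kcal/mol in the median; the counts compare one setting with the other and give no verdict on either level.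

This pair's own difference changes by 0.5 kcal/mol between the two settings, within the rule's 1.2 kcal/mol; and the methylseleno member keeps the lower reaction energy from B3LYP/def2-SVP to B3LYP-D3(BJ)/def2-SVP.

How often such an estimate holds was counted on some computed cases of the class; for further cases it may hold less often.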